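In the open chain `[CH2:3]=[N:9]/[C:4](N)=[CH:1]/C` a methyl group and one hydrogen sit on C1, an amino group sits on C4, and C3 is a methylene end. The step as drawn is `C/[CH:1]=[C:4](\N)[N:9]=[CH2:3]>>C[CH:1]1[CH2:3][N:9]=[C:4]1N`. A class here gathers steps in which the same bonds change; in this step a carbon-carbon bond forms, a carbon-nitrogen single bond becomes a double bond, a carbon-carbon double bond becomes a single bond and a carbon-nitrogen double bond becomes a single bond; its fellow members are steps that start from one molecule, from a public data set, recomputed here. In the steps of one class the same bonds change and the same ones share an atom; the members have at most 10 non-hydrogen atoms.

What is the reactant? It is one molecule with four atoms in a row: C1, C4, N9, C3. C1 is double-bonded to C4, C4 is singly bonded to N9, and N9 is double-bonded to C3. N9 carries no hydrogen and no group of its own. The two ends of the row, C1 and C3, share no bond.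

Which bonds change? C1-C3 forms and joins the two ends of the row. C4-C1 drops to a single bond. C4-N9 rises to a double bond. C3-N9 drops to a single bond. At the saddle point the reacting atoms form a ring of four atoms.

What is new in the product? It is a four-membered ring closed by C1-C3, with its one double bond between C4 and N9. C1 now bears the methyl group and one hydrogen, C3 two hydrogens, and C4 the amino group.

Electronic energies in the gas phase, barriers from the minimum at the reactant end of the path; both levels on geometries from B3LYP-D3(BJ)/def2-SVP. From M06-2X/def2-TZVP to ωB97M-V/def2-TZVP this step's barrier goes from 32.8 kcal/mol to 31.4 kcal/mol: by -1.4 kcal/mol. Of its class 289 steps are computed alike: for them that move has a median of -2.1 kcal/mol, and eight of ten lie between -2.8 kcal/mol and -1.5 kcal/mol: this step lies over the upper end of that span. The barrier at ωB97M-V/def2-TZVP of a next step computed alike is estimated by its barrier at M06-2X/def2-TZVP with the class's median added, give or take 0.7 kcal/mol: it held in eight of ten or more of these steps. This step's own two misses: 1.4 kcal/mol with nothing added, 0.7 kcal/mol with the median added (30.7 kcal/mol against 31.4 kcal/mol); the second is within the allowance; the allowance is the longer of the span's two sides from the median, so a step beyond the end nearer the median can still lie within the allowance. The 289 steps counted include this step.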